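`[CoH:6]<-1(<-[C-:3]#[O+])(<-[CH2:1]=[CH:4]1c1ccsc1CN[C@H]1[C@@H]([C@@H]2C[C@@H](C2(C)C)C1)C)(<-[P:5](C)(C)c1ccccc1)<-[C-]#[O+]`

The organic partner is a thiophene carrying a vinyl group, and that vinyl group is where it sits on cobalt: C1 and C4 share a side-on hold on Co6. On the ring carbon beside the vinyl group hangs a methylene, which leads through a secondary amine to a pinane-type bicycle. Here is the step:

`[CoH:6]<-1(<-[C-:3]#[O+])(<-[CH2:1]=[CH:4]1c1ccsc1CN[C@H]1[C@@H]([C@@H]2C[C@@H](C2(C)C)C1)C)(<-[P:5](C)(C)c1ccccc1)<-[C-]#[O+]>>[Co:6]([CH2:1][CH2:4]c1c(scc1)CN[C@@H]1C[C@@H]2C([C@@H](C2)[C@H]1C)(C)C)(<-[C-:3]#[O+])(<-[C-]#[O+])<-[P:5](c1ccccc1)(C)C`

An arrow in the drawing shows a ligand atom that lends electrons to the metal, and arrows from neighbouring carbons stand together for one side-on hold. In the starting complex Co6 bears dimethylphenylphosphine and two carbon monoxide ligands, and H6 sits on the metal as well. The step is a hydride shift from cobalt to the inner carbon of a bound alkene. C4-H6 forms while Co6-H6 and Co6-C4 turn into an agostic contact. In the end drawing, the old vinyl group has become an ethylene link between Co6 and the thiophene, with C1 attached to the metal.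

Now for what the drawing leaves open. How does the alkene sit against the moving hydrogen? The alkene starts lined up with the bond from Co6 to H6. Where does the phosphine stand? On Co6, P5 starts opposite H6, and at the end it still stands opposite H6. Does anything still tie the hydrogen to the metal at the end? Though it is not drawn, at the end H6 and C4 are still held by Co6, an agostic contact. Which spin state applies? The complex was taken as a singlet throughout.

The origin of the structures and energies is a neural network potential, OrbMol v2; OrbMol v2 aims to copy ωB97M-V/def2-TZVPD, and a small network taught at this level on similar steps corrected energies and geometries alike.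

First, the bonds around the moving hydrogen. Co6-H6 passes from 1.48 Å in the first minimum to 1.50 Å in the transition state and to 1.63 Å in the second minimum. C4-H6 goes from 1.60 Å in the transition state to 1.24 Å in the second minimum. Next, the carbons of the old alkene. Co6-C4 goes from 2.23 Å in the first minimum to 2.14 Å at the saddle point and to 2.16 Å in the second minimum. C4-C1 moves from 1.36 Å in the first minimum to 1.41 Å at the saddle and to 1.48 Å in the second minimum. Co6-C1 is 2.07 Å at the saddle and 1.97 Å in the second minimum, and at the transition state the angle C1-Co6-H6 comes to 87°. Last, the ligands that stay put. Co6-C3 is 1.75 Å in the first minimum, 1.77 Å in the transition structure and 1.81 Å in the second minimum. Co6-P5 comes to 2.15 Å at the transition state, against 2.18 Å in the first minimum and 2.13 Å in the second minimum.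

On to the energies. Gas-phase electronic energy is meant, counted from the starting form. The forward direction takes a climb of 4.2 kcal/mol to the saddle point. The path was followed from a single starting conformer. The end lies 2.3 kcal/mol above the start. The second minimum then sits behind an activation barrier of 1.9 kcal/mol for the way back. In one direction, forward or back, the barrier is near the error of the method. Zero-point energy is missing from the electronic energies, while a hydrogen moves in this step.

Keep the limits in view when reading these notes. The other steps of the cycle were not computed. Forms with the ligands rearranged were not computed. No other reactive group of the molecule was tested. The drawing fixed which carbon ends on cobalt, and the calculation did not choose it.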